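`Brc1ccc([B:1](c2ccc(Br)cc2)[CH2:6][C:8]#[N:9])cc1`

Let us stand at the board and read what is drawn. On the left, boron, B1, carries three groups: two bromophenyl rings, each with its bromine para to boron, and a methylene carbon, C6. C6 is joined to C8, the carbon of a cyano group, and C8 ends in the nitrogen N9, which has C8 as its sole neighbour. On the right, B1 carries the same two rings, but its third neighbour is N9, and the chain runs from N9 through C8 to a methylene end at C6. Boron has three neighbours on both sides, and no formal charge is drawn anywhere. Here is the whole change, with the atoms labelled: `Brc1ccc([B:1](c2ccc(Br)cc2)[CH2:6][C:8]#[N:9])cc1>>Brc1ccc([B:1](c2ccc(Br)cc2)[N:9]=[C:8]=[CH2:6])cc1`. The step drawn here, read from left to right, is a 1,3 shift of boron from carbon to nitrogen in alpha-boryl nitriles.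

Let us count what the drawing demands. One bond forms, B1-N9, and one bond breaks, B1-C6. The rings and their bromines are drawn alike on both sides. Within the chain, C6-C8 rises to a double bond, and C8-N9, a triple bond on the left, is a double bond on the right. B1 is bonded to one end of the three-atom chain on the left and to the other end on the right.

We fix our terms now. For all that comes, energies are given in electronic energy at B3LYP-D3(BJ)/def2-SVP in the gas phase and a barrier is counted from the minimum at the reactant end of the path, unless something else is named. Likewise, bond orders are Wiberg bond orders in the IAO basis. In the calculation, the path runs in one stage.

Let us look at B1-N9 and B1-C6. The point at 2% of the stretch of the path in which the bonds change has an electronic energy at B3LYP-D3(BJ)/def2-SVP in the gas phase of 11.1 kcal/mol above the minimum at the reactant end of the path, with 2.74 Å for B1-N9 (bond order 0.09), 1.61 Å for B1-C6 (0.89).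

Now to the saddle point. Where along the stretch does the transition state lie? The transition state is reached at 48% of the stretch of the path in which the bonds change. Is that transition state early, central or late, going by the bond orders? Early or late is judged here by the bond orders: on average the two forming and breaking bonds have come 52% of their way at the transition state (early under 40%, late over 60%), which makes it central; the place on the way, in per cent of the stretch, is a second measure. And how high does the transition state stand above the reactant end? The calculation finds a barrier that comes to 28.4 kcal/mol above the minimum at the reactant end of the path, in electronic energy at B3LYP-D3(BJ)/def2-SVP in the gas phase. Beside it stands a barrier that comes to 27.0 kcal/mol above the minimum at the reactant end of the path, in electronic energy at ωB97M-V/def2-TZVP//B3LYP-D3(BJ)/def2-SVP in the gas phase.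

On the other side of the transition state, our attention goes back to B1-N9 and B1-C6. The point at 75% of the stretch of the path in which the bonds change has an electronic energy at B3LYP-D3(BJ)/def2-SVP in the gas phase of 19.9 kcal/mol above the minimum at the reactant end of the path, with 1.52 Å for B1-N9 (bond order 0.87), 2.71 Å for B1-C6 (0.11). The path goes on beyond the point at 75% of that stretch: the energy there is still 27.4 kcal/mol above the minimum at the product end of the path. For the step as drawn, the calculation gives a reaction energy that comes to -7.5 kcal/mol between the minima at the two ends of the path, in electronic energy at B3LYP-D3(BJ)/def2-SVP in the gas phase.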